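In `COC/[N:7]=[CH:3]/[CH:6]=[N+:2]=[N-:9]>>COC[n:7]1[cH:3][cH:6][n:2][n:9]1` the imine nitrogen N7 carries a methoxymethyl group, the imine carbon C3 carries one hydrogen, and C6, the next carbon along the chain, carries one hydrogen and the diazo group. As drawn, from left to right, this step is a ring closure of an alpha-diazoimine to a 1,2,3-triazole. The diazo group has its formal positive charge on N2 and its formal negative charge on the terminal N9. N7 and N9 stand at the two ends of the five-atom chain N7, C3, C6, N2, N9. The one bond that forms is N7-N9, and it closes that chain. Drawn with localised bonds, N7-C3 and C6-N2 drop to single bonds and C3-C6 rises to a double bond. The product `COC[n:7]1[cH:3][cH:6][n:2][n:9]1` holds a new five-membered ring of three nitrogens and two carbons, with no formal charges, and N7 now bears C3, N9 and the methoxymethyl group. Counted from the reactant at its lowest located minimum: electronic energies, gas phase, geometries from B3LYP-D3(BJ)/def2-SVP throughout. This step's barrier reads 8.8 kcal/mol at B3LYP/def2-SVP and 8.1 kcal/mol at B3LYP-D3(BJ)/def2-SVP, a move by -0.7 kcal/mol. That move has a median of -0.6 kcal/mol in its class (80 steps computed alike) and runs from -1.1 kcal/mol to +0.1 kcal/mol in eight of ten: this step lies inside that span. The class moves by -0.6 kcal/mol in the median, by less than its allowance; on a single step the median may help or not; for a next step of this class computed alike, add the class's median to its barrier at B3LYP/def2-SVP and allow 0.7 kcal/mol either way for the barrier at B3LYP-D3(BJ)/def2-SVP: of the steps counted, eight of ten or more bear that out. Left as it stands, this step's 8.8 kcal/mol at B3LYP/def2-SVP lies 0.7 kcal/mol from its barrier at B3LYP-D3(BJ)/def2-SVP; adding the median gives 8.2 kcal/mol and leaves 0.1 kcal/mol: within the allowance. This step is itself among the 80 steps counted.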